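`C/[C:6]([CH3:8])=[C:2](\C1CCC1)[CH:4]=[O:5]`

Take the drawing first, and find the atoms that matter. C4 is an aldehyde carbon, with O5 as its carbonyl oxygen. Next to it sits C2, which bears the cyclobutyl group. C2 is joined by a double bond to C6, and C6 carries two methyl groups. One of them is C8, and H8 is one of its three hydrogens. Here is the step: `C/[C:6]([CH3:8])=[C:2](\C1CCC1)[CH:4]=[O:5]>>C[C:6](=[CH2:8])/[C:2](C1CCC1)=[CH:4]\[OH:5]`.

The step drawn here, read from left to right, is a [1,5] sigmatropic shift of hydrogen from a methyl group, cis to the carbonyl group, to the oxygen of an enone or enal, giving a dienol.

What changes, then? H8-C8 breaks and H8-O5 forms. You can read the rest off the two sides: C8-C6 rises to a double bond, C2-C4 rises to a double bond, C6-C2 drops to a single bond and C4-O5 drops to a single bond. The cyclobutyl group and the second methyl group stay as drawn.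

What would you expect from these structures alone? One would expect a single stage through one transition state. The forecaster reasoned that the two bonds to H8 would be coupled through the cyclic array of atoms, so that neither would precede the other. The forecaster judged the dienol to be less stable than the aldehyde, and it reasoned that this would place the transition state late. It expected the same uphill direction to push the barrier up as well.

Now follow the path, and keep your eye on H8. Before any number, note the setting, unless another is named: electronic energy, B3LYP-D3(BJ)/def2-SVP, the gas phase, with a barrier measured from the minimum at the reactant end of the path. Note too that bond orders are Wiberg bond orders in the IAO basis.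

Begin at H8, with O5 on one side and C8 on the other. 1% of the way along the stretch of the path in which the bonds change, the electronic energy at B3LYP-D3(BJ)/def2-SVP in the gas phase lies 8.2 kcal/mol above the minimum at the reactant end of the path; H8-O5 measures 1.87 Å (bond order 0.04), H8-C8 measures 1.10 Å (0.89).

Where does the transition state lie? The transition state comes at 45% of the stretch of the path in which the bonds change. The blind forecast that the transition state would be late does not hold: the two forming and breaking bonds have made 53% of their change in bond order at the transition state, on average: by that measure (under 40% early, over 60% late) it is central; where it lies on the way, in per cent of the stretch, is another measure.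

How high is it? The climb comes out as a barrier of 28.2 kcal/mol in electronic energy above the minimum at the reactant end of the path at ωB97M-V/def2-TZVP//B3LYP-D3(BJ)/def2-SVP in the gas phase. Beside it stands a barrier of 25.6 kcal/mol in electronic energy above the minimum at the reactant end of the path at B3LYP-D3(BJ)/def2-SVP in the gas phase. The blind forecast of 40.0 kcal/mol for the barrier in electronic energy above the minimum at the reactant end of the path at B3LYP-D3(BJ)/def2-SVP in the gas phase turned out 14.4 kcal/mol too high. As for the profile, the blind forecast that the path would run in one stage holds: the path has a single stage.

How far along are H8-C8 and H8-O5 at the transition state? At the transition state, H8-C8 and H8-O5 are about equally far along. H8-C8 reaches half of its change at 42% of the stretch of the path in which the bonds change, and H8-O5 reaches half of its change at 44% of that stretch. Concerning the sequence, the blind forecast that the two bonds would change together along the path is left without a verdict here.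

Now return to H8-O5 and H8-C8. 98% of the way along the stretch of the path in which the bonds change, the electronic energy at B3LYP-D3(BJ)/def2-SVP in the gas phase lies 12.8 kcal/mol above the minimum at the reactant end of the path; H8-O5 measures 0.98 Å (bond order 0.77), H8-C8 measures 1.89 Å (0.07).

The path goes on beyond the point at 98% of that stretch: the energy there is still 4.2 kcal/mol above the minimum at the product end of the path. The calculation gives a reaction energy that comes to 8.6 kcal/mol in electronic energy between the minima at the two ends of the path at B3LYP-D3(BJ)/def2-SVP in the gas phase.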